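The question is how high the barrier of the step `COC(=O)[C:8]1=[C:4](CC#N)[CH2:7][C:5](=[O:1])[CH2:6]1>>COC(=O)[C:8]([C:4](CC#N)=[CH2:7])=[CH2:6].[C-:5]#[O+:1]` stands and what its transition state looks like.

On seeing the structures the forecaster thought that the carbonyl carbon C5 would leave with O1 as carbon monoxide. It reasoned that C6 and C7 would lose their bonds to C5 at the same time. It pictured the ring double bond shifting outward to give a diene.

As drawn, from left to right, this step is a cheletropic loss of carbon monoxide from a cyclic ketone to a diene.

The reactant is a five-membered cyclic ketone. C5 is bonded to O1, C6 and C7. The ring double bond joins C8 and C4. The ester group stands on C8, and the cyanomethyl group stands on C4. C7-C5 and C6-C5 break. C7-C4 rises to a double bond, C8-C6 rises to a double bond, and C4-C8 drops to a single bond. The product side holds the diene and carbon monoxide.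

The forecaster reasoned that breaking two carbon-carbon sigma bonds in one step would be costly. It argued that only a second pi bond in the diene and the strong carbon-oxygen triple bond would pay for them. The conjugating ester was thought to lower the barrier slightly. The forecaster expected the reaction in electronic energy to be roughly thermoneutral to mildly uphill. From this it concluded that the transition state should stand roughly midway along the path, neither very early nor very late. The forecaster argued that the ester would conjugate with the new C8-C6 double bond. It reasoned that the ester could accept electron density at C8 as C6-C5 loosened. It expected C6-C5 to be stretched further than C7-C5 at the transition state. Both bonds should be stretched well beyond a normal single bond and still stop short of full separation.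

Now to the calculation. What follows is electronic energy at ωB97M-V/def2-TZVP on geometries from B3LYP-D3(BJ)/def2-SVP in the gas phase wherever nothing else is named, with each barrier counted from the reactant at its lowest located minimum. For the whole step the calculation reports a reaction energy in electronic energy between the separate, relaxed molecules of the two sides at ωB97M-V/def2-TZVP//B3LYP-D3(BJ)/def2-SVP in the gas phase that comes to 27.8 kcal/mol. At this level the reaction is further uphill than the forecaster expected. The climb to the saddle point comes out as a barrier of 56.7 kcal/mol in electronic energy above the reactant at its lowest located minimum at ωB97M-V/def2-TZVP//B3LYP-D3(BJ)/def2-SVP in the gas phase. The blind forecast of 48.0 kcal/mol for the barrier in electronic energy above the reactant at its lowest located minimum at ωB97M-V/def2-TZVP//B3LYP-D3(BJ)/def2-SVP in the gas phase came out 8.7 kcal/mol too low.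

The path has a single stage. Next comes the geometry around the departing carbon. The starting ketone has C7-C5 at 1.53 Å at the reactant end of the path and C6-C5 at 1.53 Å. The optimised saddle point has C7-C5 at 2.23 Å at the transition state. The forecast of 2.10 Å for C7-C5 came out 0.13 Å too short, which counts as a hit. On the ester side of C5 the same structure has C6-C5 at 2.04 Å. The forecast of 2.25 Å for C6-C5 came out 0.21 Å too long. The guess that C6-C5 would be stretched further than C7-C5 at the transition state does not hold.

How far have the bonds come at that point? The charges are IAO charges and the bond orders are of Wiberg's kind, in the IAO basis, at B3LYP-D3(BJ)/def2-SVP. The bond order of C6-C5 at the transition state, 0.45, is larger than that of C7-C5, 0.34. What of the other bonds of the ring? The optimised structure carries a C7-C4 bond order of 1.48 at the transition state, a C8-C6 bond order of 1.36 and a C4-C8 bond order of 1.32. The departing carbonyl group has a C5-O1 bond order of 2.30.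

How does the charge run on the three carbons that lose their mutual bonds? The ketone has C5 with a charge of 0.39 e at the reactant end of the path, and the saddle point has C5 with a charge of 0.23 e at the transition state. The methylene carbon on the ester side appears as C6 with a charge of -0.30 e at the reactant end of the path, then as C6 with a charge of -0.24 e at the transition state. The other methylene carbon appears as C7 with a charge of -0.31 e at the reactant end of the path, then as C7 with a charge of -0.28 e at the transition state.

Last comes the progress of the two breaking bonds. C7-C5 has made 65% of its change in bond order, and C6-C5 has made 53% of its change in bond order. On average the two breaking bonds stand at 59% of their change in bond order. The pair shows a synchronicity of 0.90 at the transition state. On the look of the saddle point, the blind forecast that the transition state would be central holds: this is a central transition state.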